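`O=C1CC[N+:9](=[CH2:4])[N-:1]1.COC[C:5]#[CH:7]>>COC[C:5]1=[CH:7][CH2:4][N:9]2CCC(=O)[N:1]21`

`O=C1CC[N+:9](=[CH2:4])[N-:1]1.OC[C:5]#[CH:7]>>O=C1CC[N:9]2[CH2:4][CH:7]=[C:5](CO)[N:1]12`

The pair shown is made of two reactions of a single class: each time, from left to right as drawn, a 1,3-dipolar cycloaddition of an azomethine imine to an alkyne.

The single change between the two structures lies in the group on C5: the methoxymethyl member bears a methoxymethyl group there, the hydroxymethyl member a hydroxymethyl group, and the two groups differ in what stands on the oxygen atom, a methyl group in the one and a hydrogen atom in the other. On the left-hand side of each reaction stand two molecules. One, the same in both members, is a five-membered ring in which N1 and N9 are bonded to each other, with a carbonyl group on N1, a negative formal charge on N1, a positive one on N9, and an exocyclic methylene carbon, C4, doubly bonded to N9. The other is a terminal alkyne with its triple bond between C5 and C7. On the right-hand side of each stands one molecule without formal charges, two five-membered rings sharing the N1-N9 bond. The new bonds are C4-C7 and N1-C5. The C4-N9 double bond drops to a single bond, and the C5-C7 triple bond gives way to a double bond. On both sides the group stands on C5, an atom whose bonds change, through its methylene carbon; the oxygen atom lies one atom further off, and the methyl group or hydrogen atom on it further still.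

Either member's reaction energy is a difference between the separate, relaxed molecules of the two sides: right-hand side less left-hand side; what is compared throughout is the reaction energy at B3LYP-D3(BJ)/def2-SVP in the gas phase; neither kind of energy has structures of its own: structures and harmonic frequencies are those of B3LYP-D3(BJ)/def2-SVP; lower means more negative or less positive, and a lower member is named only where the two differ by more than 1.0 kcal/mol; the conditions behind a free energy are an ideal gas at 1 atm for each molecule, and 298.15 K; two molecules end as one in both reactions: translation and rotation are given up for vibration, a loss of entropy that the free energy counts and the electronic energy does not.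

The reaction energies in electronic energy are -63.4 kcal/mol (the methoxymethyl member) and -69.4 kcal/mol (the hydroxymethyl member): a difference of 6.0 kcal/mol, and the hydroxymethyl member lies lower.

The methoxymethyl member has a reaction energy of -44.8 kcal/mol in free energy, the hydroxymethyl member one of -49.4 kcal/mol; the difference comes to 4.6 kcal/mol, and the lower value belongs to the hydroxymethyl member.

The difference, the hydroxymethyl member's reaction energy less the methoxymethyl member's, is itself a reaction energy: that of a formal exchange, the hydroxymethyl member's reaction run forwards and the methoxymethyl member's run backwards.

Between electronic energy and free energy the shifts in reaction energy are +18.6 kcal/mol for the methoxymethyl member, +20.0 kcal/mol for the hydroxymethyl member; the difference between the two changes by 1.4 kcal/mol, from -6.0 kcal/mol to -4.6 kcal/mol.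

In this class, where 263 pairs of 257 reactions are counted, one reaction energy shifts by 18.0 kcal/mol and a pair's difference by 0.5 kcal/mol (median sizes); in eight pairs out of ten the difference changes by 1.0 kcal/mol at most; for the 197 pairs that can be ranked in electronic energy, the ranking in free energy is the same in 194, reversed in none and too close to call in 3; the pairs counted for the class include this pair.

If a further pair from the class is to be judged, take the difference in free energy to be its value in electronic energy: within 1.0 kcal/mol of that value eight times out of ten; in 194 of the 197 ranked pairs the lower member stays the same; one reaction energy alone shifts by 18.0 kcal/mol in the median, at least double the 0.5 kcal/mol of a difference; the accuracy of the harmonic treatment is not what these counts test.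

Held against that rule, this pair's difference changes by 1.4 kcal/mol, outside the rule's 1.0 kcal/mol; in electronic energy as in free energy, the lower reaction energy belongs to the hydroxymethyl member.

How often such an estimate holds was counted on some computed cases of the class; for further cases it may hold less often.

B3LYP-D3(BJ)/def2-SVP puts the electronic reaction energies too low: on the same geometries ωB97M-V/def2-TZVP gives -60.5 kcal/mol for the methoxymethyl member and -65.5 kcal/mol for the hydroxymethyl member.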